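Let us begin with what the forecaster could see: two drawn molecules, the bonds that change, the level, the medium and the question, and of the computed numbers nothing at all. Partner A is `[H]/N=[N:3]/[CH:9]=[CH2:2]`, which bears C2, N3, H2 and C9, and partner B is `C=C[C:6]([NH2:7])=O`, which bears C6 and N7. We can put the same things on the board. In partner A, N3 is bonded to C9 of a vinyl group, and H2 is bonded to C2, the terminal carbon of that group. In partner B, C6 is a carbonyl carbon that carries N7 as its amino group. N7-H2 and C6-N3 form, while C2-H2, C9-N3 and C6-N7 break. The pieces that leave are acetylene and ammonia, and the acyl group ends up on N3. The reacting atoms form a ring of six atoms at the transition state: N3, C6, N7, H2, C2 and C9.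

The forecaster reasoned that a weakly basic nitrogen like N3 would attack the conjugated carbonyl at C6 only sluggishly. N7 would be a poor base for so strong a vinylic bond as C2-H2, and the forecaster thought that C9-N3 would have to stretch while the alkene was being pulled toward an alkyne. The forecaster judged that no neighbouring group would ease any of these demands. From these demands the forecaster guessed a figure for the barrier. The forecaster reasoned that the products would be stable fragments only once the alkyne had formed, so the transition state should stand past the midpoint. At that point C2-H2 should be stretched and C9-N3 should be on its way to rupture, and the forecaster guessed a length for each.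

We turn to the calculation. Barriers are counted from the complex of the two partners; unless something else is named they are given in electronic energy, in the gas phase, at ωB97M-V/def2-TZVP//B3LYP-D3(BJ)/def2-SVP. How high is the climb? Keeping the structures of the saddle point and of the minima on both sides as B3LYP-D3(BJ)/def2-SVP gave them, the barrier in electronic energy above the complex of the two partners in the gas phase is 85.0 kcal/mol at B3LYP-D3(BJ)/def2-SVP, 85.8 kcal/mol at M06-2X/def2-TZVP and 85.5 kcal/mol at ωB97M-V/def2-TZVP. The blind forecast of 60.0 kcal/mol for the barrier in electronic energy above the complex of the two partners at ωB97M-V/def2-TZVP//B3LYP-D3(BJ)/def2-SVP in the gas phase was 25.5 kcal/mol too low. The step as a whole comes with a reaction energy of 50.4 kcal/mol in electronic energy between the minima at the two ends of the path at ωB97M-V/def2-TZVP//B3LYP-D3(BJ)/def2-SVP in the gas phase.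

What do the two partners pay at the saddle point? The electronic distortion energy of partner A at B3LYP-D3(BJ)/def2-SVP in the gas phase, 114.6 kcal/mol, is larger than that of partner B, 53.8 kcal/mol. Between them we find an electronic interaction energy of -91.5 kcal/mol between the two distorted partners at the transition state at B3LYP-D3(BJ)/def2-SVP in the gas phase. The saddle point itself carries a single imaginary frequency of 420i cm-1.

We look at the terminal carbon of partner A, where we read a C2-H2 distance of 1.09 Å at the reactant end of the path and a C2-H2 distance of 1.81 Å at the transition state. The forecast of 1.40 Å for C2-H2 was 0.41 Å too short. At C9 the board gets a C9-N3 distance of 1.41 Å at the reactant end of the path and a C9-N3 distance of 2.03 Å at the transition state. The forecast of 1.90 Å for C9-N3 was 0.13 Å too short, which counts as a hit. Around the acyl carbon and the travelling hydrogen we read a C6-N3 distance of 1.61 Å, a C6-N7 distance of 1.69 Å and an N7-H2 distance of 1.08 Å.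

The charges are IAO charges and the bond orders are of Wiberg's kind, in the IAO basis, at B3LYP-D3(BJ)/def2-SVP. How far has each bond come? We mark them one at a time. For the hydrogen in transit, C2-H2 stands at 85% of its change in bond order at the transition state, and N7-H2 stands at 80% of its change in bond order. Along the path C2-H2 and N7-H2 change together. At the acyl carbon, C6-N3 stands at 81% of its change in bond order at the transition state, and C6-N7 stands at 51% of its change in bond order. Along the path C6-N3 changes before C6-N7. On partner A, the bond order of C2-H2 at the transition state, 0.15, is smaller than that of C9-N3, 0.35, and C9-N3 stands at 70% of its change in bond order at the transition state. On average the several forming and breaking bonds stand at 73% of their change in bond order. The path has a single stage. The blind forecast that the transition state would be late holds: this is a late transition state.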